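In `CCOC(=O)[C:2]1=[CH:3][CH:4]=[CH:7][C@@:8]1(C)[CH:9]=O>>CCOC(=O)[C@:2]1([CH:9]=O)[CH:3]=[CH:4][CH:7]=[C:8]1C`, C9-C2 is the bond to be made and C9-C8 the bond to be broken. Both bonds end at C9, the carbon of the formyl group.

The step drawn here, read from left to right, is a [1,5]-sigmatropic shift of an acyl group around a cyclopentadiene ring.

What is the reactant? It is a five-membered carbon ring of C2, C3, C4, C7 and C8, with its two double bonds drawn in C2-C3 and C4-C7 and with C3-C4 as the single bond between them. C8 is the one saturated ring carbon. It bears a methyl group and the formyl group, and it is a stereocentre. C2, its ring neighbour, bears the ethyl ester group. C3, C4 and C7 each bear one hydrogen.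

What happens at the formyl group itself? C9 keeps its hydrogen and its oxygen, and it is bonded to one ring carbon on each side of the arrow: C8 in the reactant, C2 in the product. C8 and C2 stay bonded to each other.

What becomes of the double bonds of the ring? C2-C3 drops to a single bond, C4-C7 drops to a single bond, C3-C4 rises to a double bond and C8-C7 rises to a double bond.

What does each reacting atom bear in the product? C2 is now the saturated ring carbon and the stereocentre, with the ester group and the formyl group on the one atom. C8 is now a carbon of a ring double bond, and the methyl group is its one substituent. The ring keeps its five carbons, and `CCOC(=O)[C@]1(C=O)C=CC=C1C` is an isomer of the reactant.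

On geometries from B3LYP-D3(BJ)/def2-SVP throughout: electronic energies in the gas phase, with barriers from the reactant at its lowest located minimum. The barrier of this step: 22.8 kcal/mol at B3LYP-D3(BJ)/def2-SVP; 23.3 kcal/mol at B3LYP-D3(BJ)/def2-TZVP; the move, +0.5 kcal/mol. Over 136 steps of the class, computed alike, that change has a median of +0.3 kcal/mol; its middle eight tenths run from -0.4 kcal/mol to +0.8 kcal/mol: this step lies inside that span. The class's median move, +0.3 kcal/mol, is small: what counts on a next step of this class computed alike is the allowance: the barrier at B3LYP-D3(BJ)/def2-SVP with the median added came within 0.7 kcal/mol of the barrier at B3LYP-D3(BJ)/def2-TZVP in eight of ten or more of these steps. This step's own sum, 23.1 kcal/mol, misses its barrier at B3LYP-D3(BJ)/def2-TZVP by 0.2 kcal/mol: within the allowance; taken as it is, the barrier at B3LYP-D3(BJ)/def2-SVP misses that at B3LYP-D3(BJ)/def2-TZVP by 0.5 kcal/mol; this step is one of the 136 steps counted.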